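Bonds to make and break in `C[C:3](=[S:6])[O:5][c:9]1ccc(-c2ccncc2)cc1>>C[C:3]([S:6][c:9]1ccc(-c2ccncc2)cc1)=[O:5]`: C9-S6 to make, C9-O5 to break. As drawn, from left to right, this step is a 1,3 shift of an aryl group from oxygen to sulfur in O-aryl thiono compounds.

The reactant `C[C:3](=[S:6])[O:5][c:9]1ccc(-c2ccncc2)cc1` is neutral, with no formal charge on any atom. Its centre is C3, which carries a methyl group, a double bond to S6 and a single bond to O5. S6 is terminal here, bound to C3 alone, and bears no hydrogen. O5 has two neighbours, C3 and C9, and is the link between the thiocarbonyl carbon and the ring. C9 is a carbon of a six-membered benzene ring; its other two bonds go to ring carbons that each bear a hydrogen. Across that ring, para to C9, stands a pyridine ring, joined through the carbon opposite its nitrogen.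

At C3, O5-C3 rises to a double bond and C3-S6 drops to a single bond. The product is `C[C:3](=[O:5])[S:6][c:9]1ccc(-c2ccncc2)cc1`. What is new in it: S6 now has two neighbours, C3 and C9, and O5 is terminal, bound to C3 alone. C9 now bears sulfur on the benzene ring, and C3 is the carbonyl carbon of a thioester group with its methyl group.

Both barriers are electronic energies in the gas phase, counted from the reactant at its lowest located minimum, on geometries from B3LYP-D3(BJ)/def2-SVP. At B3LYP-D3(BJ)/def2-SVP this step's barrier is 41.1 kcal/mol, at B3LYP-D3(BJ)/def2-TZVP 39.2 kcal/mol: a move by -1.9 kcal/mol. Computed alike, 253 steps of its class show a median move of -2.3 kcal/mol; eight of ten moves range from -2.5 kcal/mol to -1.9 kcal/mol: this step lies at the upper edge of that span. The class's median added to the barrier at B3LYP-D3(BJ)/def2-SVP estimates the barrier at B3LYP-D3(BJ)/def2-TZVP for a next step computed alike, 0.4 kcal/mol being the allowance: in the class itself that held for eight of ten or more of the steps. Before anything is added, this step's two barriers stand 1.9 kcal/mol apart; the sum with the median, 38.8 kcal/mol, is 0.4 kcal/mol off, within the allowance. This step is one of the 253 steps counted.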